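Which groups sit on the reacting atoms of `C[C:5](=O)[O:3]/[C:6](C)=[N:8]/c1cccc(C#N)c1>>C[C:5](=O)[N:8](c1cccc(C#N)c1)[C:6](C)=[O:3]`? C5 bears a methyl group and a carbonyl oxygen, and C6 bears a methyl group. O3 links C5 to C6. N8 is double-bonded to C6 and bears a benzene ring with a cyano group in the meta position. What has to change? N8-C5 forms and O3-C5 breaks, and C6-N8 drops to a single bond and C6-O3 rises to a double bond.

As drawn, from left to right, this step is a Mumm rearrangement.

How hard should that be? The forecaster reasoned that the aryl ring and its cyano group would lower the nucleophilicity of N8. It expected that to push the barrier up. It also reasoned that an acyl transfer with no proton shuttle to help should be demanding. And where should the step end? The forecaster argued that the new carbon-oxygen double bond should be stronger than the carbon-nitrogen double bond it replaces. It expected two carbonyl groups sharing one nitrogen lone pair to add delocalization. The forecaster concluded that the product should lie clearly below the reactant.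

A sceptic first asks what any energy here refers to: the level is ωB97M-V/def2-TZVP//B3LYP-D3(BJ)/def2-SVP in the gas phase and the energies are given in electronic energy, unless something else is named; a barrier is counted from the reactant at its lowest located minimum. How high is the saddle point on that scale? The calculation finds a barrier of 20.8 kcal/mol in electronic energy above the reactant at its lowest located minimum at ωB97M-V/def2-TZVP//B3LYP-D3(BJ)/def2-SVP in the gas phase. The blind forecast of 30.0 kcal/mol for the barrier in electronic energy above the reactant at its lowest located minimum at ωB97M-V/def2-TZVP//B3LYP-D3(BJ)/def2-SVP in the gas phase lies 9.2 kcal/mol over the calculated value.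

Does that figure depend on the kind of energy? With zero-point energy, the climb comes out as a barrier of 20.2 kcal/mol in electronic energy with zero-point energy above the reactant at its lowest located minimum at ωB97M-V/def2-TZVP//B3LYP-D3(BJ)/def2-SVP in the gas phase. For enthalpy, the value is a barrier of 19.8 kcal/mol in enthalpy above the reactant at its lowest located minimum at ωB97M-V/def2-TZVP//B3LYP-D3(BJ)/def2-SVP in the gas phase. Free energy brings a barrier of 21.5 kcal/mol in free energy (harmonic, 1 atm) above the reactant at its lowest located minimum at ωB97M-V/def2-TZVP//B3LYP-D3(BJ)/def2-SVP in the gas phase. What of the soft vibrations? The treatment of low modes after Grimme gives each vibration an entropy between that of a harmonic oscillator and that of a free rotor, closer to the rotor the softer the vibration, and it keeps zero-point energy and enthalpy harmonic. That treatment yields a barrier of 20.8 kcal/mol in free energy (low modes after Grimme, 1 atm) above the reactant at its lowest located minimum at ωB97M-V/def2-TZVP//B3LYP-D3(BJ)/def2-SVP in the gas phase. The other standard state remains to be checked, and there the two treatments give a barrier of 21.5 kcal/mol in free energy (harmonic, 1 M) above the reactant at its lowest located minimum at ωB97M-V/def2-TZVP//B3LYP-D3(BJ)/def2-SVP in the gas phase and a barrier of 20.8 kcal/mol in free energy (low modes after Grimme, 1 M) above the reactant at its lowest located minimum at ωB97M-V/def2-TZVP//B3LYP-D3(BJ)/def2-SVP in the gas phase.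

From where is the climb counted? The minimum at the reactant end of the path is a starting point of its own, and from it the calculation has a barrier of 18.6 kcal/mol in electronic energy above the minimum at the reactant end of the path at ωB97M-V/def2-TZVP//B3LYP-D3(BJ)/def2-SVP in the gas phase.

Where does the step lead? The step delivers a -10.8 kcal/mol reaction energy in electronic energy between the separate, relaxed molecules of the two sides at ωB97M-V/def2-TZVP//B3LYP-D3(BJ)/def2-SVP in the gas phase. The blind forecast of -18.0 kcal/mol for the reaction energy in electronic energy between the separate, relaxed molecules of the two sides at ωB97M-V/def2-TZVP//B3LYP-D3(BJ)/def2-SVP in the gas phase lies 7.2 kcal/mol under the calculated value. The path ends on a -13.0 kcal/mol reaction energy in electronic energy between the minima at the two ends of the path at ωB97M-V/def2-TZVP//B3LYP-D3(BJ)/def2-SVP in the gas phase. The last figure is a -14.3 kcal/mol reaction energy in electronic energy between the minima at the two ends of the path at B3LYP-D3(BJ)/def2-SVP in the gas phase.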